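In `C[C:7]([O:5][CH2:6][C:3](c1cccc(Cl)c1)=[CH2:1])=[S:2]>>C[C:7](=[O:5])[S:2][CH2:1][C:3](c1cccc(Cl)c1)=[CH2:6]`, a methyl group sits on C7, a meta-chlorophenyl ring sits on C3, and C1 and C6 each carry two hydrogens. The step drawn here, read from left to right, is a [3,3] rearrangement of an O-allylic thiono compound to the S-allylic thiolo compound, drawn as one step. The reactant, `[CH2:1]=[C:3]([CH2:6][O:5][C:7](C)=[S:2])c1cccc(Cl)c1`, has C7 doubly bonded to S2 and singly bonded to O5. O5 is joined to C6, and C6 to C3, while C3 is doubly bonded to the terminal methylene C1. The six atoms S2, C7, O5, C6, C3 and C1 make one open chain with a double bond at each end. The product, `[CH2:6]=[C:3]([CH2:1][S:2][C:7](C)=[O:5])c1cccc(Cl)c1`, has C7 as a carbonyl carbon, doubly bonded to O5 and singly bonded to S2. S2 is joined to C1, and C1 to C3, while C3 is doubly bonded to C6, the terminal methylene of this molecule. Both molecules are neutral, and they are isomers. On the product side S2-C1 forms, between the sulfur and a methylene carbon, and O5-C6 breaks. Between the two heteroatoms, C7-O5 rises to a double bond and S2-C7 drops to a single bond. Along the carbon end of the chain, C6-C3 rises to a double bond and C3-C1 drops to a single bond. The energies are electronic, in the gas phase; the geometries come from B3LYP-D3(BJ)/def2-SVP and stay the same at both levels; a reaction energy is the difference between the reactant and the product, each at its lowest located minimum. At M06-2X/def2-TZVP this step's reaction energy is -12.9 kcal/mol; at ωB97M-V/def2-TZVP it is -14.5 kcal/mol; the shift is -1.6 kcal/mol. Over 344 counted steps of this class, the shift has a median of -1.4 kcal/mol, eight of ten from -1.8 kcal/mol to -1.1 kcal/mol; this step is among those counted and lies inside that span. As to a further step of the class, its reaction energy at M06-2X/def2-TZVP less 1.4 kcal/mol stands for the one at ωB97M-V/def2-TZVP, give or take 0.4 kcal/mol (how far the span above reaches from its median); the margin tells how well the one level can stand in for the other in this class, not how accurate either is. Applied to this step, the rule turns -12.9 kcal/mol into -14.3 kcal/mol (less 1.4 kcal/mol), where ωB97M-V/def2-TZVP gives -14.5 kcal/mol; the difference, 0.2 kcal/mol, is inside the margin.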